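`FC(F)(F)c1cccc(C[CH:2]=[O+:7][BH3-:6])c1`

Start with what you can see around the reacting atoms. C2 carries one hydrogen and a methylene group, and that methylene group leads to a benzene ring with a trifluoromethyl group in the meta position. O7 stands between C2 and B6, with a double bond to C2 and a formal plus charge. B6 carries three hydrogens, H6 among them, and a formal minus charge. Here is the step as drawn: `FC(F)(F)c1cccc(C[CH:2]=[O+:7][BH3-:6])c1>>FC(F)(F)c1cccc(C[CH2:2][O:7][BH2:6])c1`.

What changes? The new bond H6-C2 forms, B6-H6 breaks, and C2-O7 drops to a single bond. On the right, both formal charges are gone. The step drawn here, read from left to right, is a hydride shift from boron to carbon in the Lewis adduct of a borane and a carbonyl compound.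

What would you expect from these structures alone? The forecaster reasoned that the bond from O7 to B6 would make C2 strongly electrophilic. It thought that the trifluoromethyl group should help hydride delivery. The forecaster expected a tight cyclic transition state to exact a price, and it expected a polarized boron-hydrogen bond to resist breaking. For the energy of the whole step, the forecaster argued that the end of the charge separation should release a great deal in the gas phase. It also expected a strong boron-oxygen bond and a new carbon-hydrogen bond to favour the product.

So how high is the climb? Barriers are counted from the minimum at the reactant end of the path; unless something else is named they are given in electronic energy, in the gas phase, at ωB97M-V/def2-TZVP//B3LYP-D3(BJ)/def2-SVP. For this saddle point the calculation gives a 13.4 kcal/mol barrier in electronic energy above the minimum at the reactant end of the path at ωB97M-V/def2-TZVP//B3LYP-D3(BJ)/def2-SVP in the gas phase. The blind forecast of 10.0 kcal/mol for the barrier in electronic energy above the minimum at the reactant end of the path at ωB97M-V/def2-TZVP//B3LYP-D3(BJ)/def2-SVP in the gas phase came out 3.4 kcal/mol too low.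

Is that the only number you could quote? Walk through the kinds of energy. With zero-point energy included, you reach a 12.1 kcal/mol barrier in electronic energy with zero-point energy above the minimum at the reactant end of the path at ωB97M-V/def2-TZVP//B3LYP-D3(BJ)/def2-SVP in the gas phase. Next comes an 11.9 kcal/mol barrier in enthalpy above the minimum at the reactant end of the path at ωB97M-V/def2-TZVP//B3LYP-D3(BJ)/def2-SVP in the gas phase.

The free energy of activation is the gap in free energy between the saddle point and the starting minimum, the quantity that a rate expression takes.

Here you arrive at an 11.7 kcal/mol barrier in free energy (harmonic, 1 atm) above the minimum at the reactant end of the path at ωB97M-V/def2-TZVP//B3LYP-D3(BJ)/def2-SVP in the gas phase. Change the treatment of the low modes and you read a 12.1 kcal/mol barrier in free energy (low modes after Grimme, 1 atm) above the minimum at the reactant end of the path at ωB97M-V/def2-TZVP//B3LYP-D3(BJ)/def2-SVP in the gas phase. Change the standard state as well and the entry is a 12.1 kcal/mol barrier in free energy (low modes after Grimme, 1 M) above the minimum at the reactant end of the path at ωB97M-V/def2-TZVP//B3LYP-D3(BJ)/def2-SVP in the gas phase.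

What about the level of theory? Keep the geometries and swap the method. The barrier in electronic energy above the minimum at the reactant end of the path in the gas phase, always with the saddle point and the minima on both sides as optimised at B3LYP-D3(BJ)/def2-SVP, comes to 15.2 kcal/mol at B3LYP-D3(BJ)/def2-SVP, 14.5 kcal/mol at M06-2X/6-31G(d), 13.7 kcal/mol at M06-2X/def2-TZVP, 14.5 kcal/mol at ωB97X-D/def2-SVP and 13.4 kcal/mol at ωB97M-V/def2-TZVP. Now take one comparison. Set against B3LYP-D3(BJ)/def2-SVP, M06-2X/def2-TZVP//B3LYP-D3(BJ)/def2-SVP lowers the barrier, counted from the minimum at the reactant end of the path, by 1.5 kcal/mol, both in electronic energy in the gas phase.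

And the medium? Take one continuum model in two solvents. Going from the gas phase to a conductor-like polarizable continuum model of toluene at B3LYP-D3(BJ)/def2-SVP, in electronic energy, raises the barrier, counted from the minimum at the reactant end of the path, by 1.7 kcal/mol. Going from the gas phase to a conductor-like polarizable continuum model of acetonitrile at B3LYP-D3(BJ)/def2-SVP, in electronic energy, raises the barrier, counted from the minimum at the reactant end of the path, by 3.0 kcal/mol.

Where does the step lead? The calculation gives a -39.6 kcal/mol reaction energy in electronic energy between the minima at the two ends of the path at ωB97M-V/def2-TZVP//B3LYP-D3(BJ)/def2-SVP in the gas phase. The blind forecast of -36.0 kcal/mol for the reaction energy in electronic energy between the minima at the two ends of the path at ωB97M-V/def2-TZVP//B3LYP-D3(BJ)/def2-SVP in the gas phase came out 3.6 kcal/mol too high.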